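`CO[B:4](OC)[CH2:5]/[CH:9]=[CH:6]/c1ccc(Cl)cc1`

I read this one the way I read any scheme: I start with what hangs on each end of the three-carbon chain. At one end, C5 is a methylene carbon joined to the boron, B4, and that boron also carries two methoxy groups. At the other end, C6 is an alkene carbon bearing a hydrogen and a chlorophenyl ring, with the chlorine para to the chain. Between them stands C9, a carbon with one hydrogen, drawn with a double bond to C6 and a single bond to C5. The double bond is drawn trans, with C5 and the ring on opposite sides of it. Nothing in the drawing carries a formal charge.

The reaction is drawn as `CO[B:4](OC)[CH2:5]/[CH:9]=[CH:6]/c1ccc(Cl)cc1>>CO[B:4](OC)[C@@H:6](c1ccc(Cl)cc1)[CH:9]=[CH2:5]`.

On the right of the arrow, boron stands on C6, and C5 has become the methylene end of a vinyl group on C6. Boron has travelled from one end of the chain to the other, across C9. It keeps both methoxy groups and has three bonds on each side of the arrow, so one carbon partner is swapped for another. The double bond changes place as well: it stands between C9 and C6 on the left and between C5 and C9 on the right. In the reactant that double bond is attached directly to the ring, while in the product the ring is attached to a saturated carbon. C6 now holds four different groups: boron, a hydrogen, the chlorophenyl ring and the vinyl group. The product therefore has a stereocentre, drawn as one hand, and the reactant has none. One molecule goes in and one comes out, with the same atoms. How high is the barrier to carrying boron across?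

No structure was relaxed in a solvent: each number there rests on single points at the gas-phase geometries and is set against the gas phase; energies are electronic, at B3LYP-D3(BJ)/def2-SVP, the barrier counted from the minimum at the reactant end of the path; 0.5 kcal/mol or less counts as about the same. The calculation gives this step a barrier of 42.8 kcal/mol in the gas phase. In the conductor-like model acetonitrile lowers the barrier by 0.8 kcal/mol and toluene lowers it by 0.4 kcal/mol: the second counts as about the same as in the gas phase. In SMD acetonitrile lowers the barrier by 0.5 kcal/mol and toluene raises it by 0.2 kcal/mol: both count as about the same as in the gas phase. Between the conductor-like model and SMD the barrier differs most for toluene: by 0.6 kcal/mol, SMD's being the higher. By charge is meant the IAO charge. The labelled atoms are the boron B4 and the three chain carbons C5, C9 and C6: B4-C6 forms, B4-C5 breaks, C5-C9 rises to a double bond and C9-C6 drops to a single bond. The labelled atoms bear about as much charge, whatever its sign, at the transition state as at the reactant end of the path. Of every 100 steps computed alike whose labelled atoms bear about as much charge, signs aside, at the transition state, acetonitrile in the conductor-like model lowers the barrier in 46, leaves it about the same in 36 and raises it in 18: this step is one of the 46 with the lower barrier; in SMD acetonitrile leaves this step's barrier about the same.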